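Two bonds have to be made in `C1CC1[N+:3](=[CH2:2])[O-:6].c1cc([C:9]#[CH:8])co1>>c1cc([C:9]2=[CH:8][CH2:2][N:3](C3CC3)[O:6]2)co1`: C2-C8 and O6-C9. The step drawn here, read from left to right, is a 1,3-dipolar cycloaddition of a nitrone to an alkyne. On the left, C2 is a methylene carbon doubly bonded to N3, and N3 bears the cyclopropyl group, a formal positive charge and O6, which carries a formal negative charge. The alkyne ends in C8, which carries a hydrogen, and C9, which carries the furan ring. No bond is broken outright as drawn: C2-N3 drops to a single bond, and the triple bond C8-C9 becomes a double bond. In the product, C2, N3, O6, C9 and C8 stand in one ring of five atoms, with the cyclopropyl group on N3 and the furan ring on C9.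

The saddle point and the minima on both sides were optimised at B3LYP-D3(BJ)/def2-SVP. At the saddle point the reacting atoms form a ring of five atoms. Every other level here is a single point on those structures. How high is the barrier at each level, and how far does the number differ from one level to the next? What energy lies between the two sides of the step at each level?

Unless something else is named, barriers are counted from the separated molecules and given in electronic energy, in the gas phase, at B3LYP-D3(BJ)/def2-SVP.

The opening single point changes both the basis set and the dispersion term: from B3LYP-D3(BJ)/def2-SVP to B3LYP/6-31G(d)//B3LYP-D3(BJ)/def2-SVP the barrier, counted from the separated molecules, rises by 5.9 kcal/mol; both barriers are in electronic energy in the gas phase. Next comes a change of basis set alone: from B3LYP-D3(BJ)/def2-SVP to B3LYP-D3(BJ)/6-31G(d)//B3LYP-D3(BJ)/def2-SVP the barrier, counted from the separated molecules, moves by 1.0 kcal/mol: the two values count as about the same; both barriers are in electronic energy in the gas phase. A second change of basis set alone takes the comparison to another level: from B3LYP-D3(BJ)/def2-SVP to B3LYP-D3(BJ)/def2-TZVP//B3LYP-D3(BJ)/def2-SVP the barrier, counted from the separated molecules, rises by 4.5 kcal/mol; both barriers are in electronic energy in the gas phase. The remaining single point changes the functional and keeps the basis set: from B3LYP-D3(BJ)/def2-SVP to ωB97X-D/def2-SVP//B3LYP-D3(BJ)/def2-SVP the barrier, counted from the separated molecules, rises by 2.7 kcal/mol; both barriers are in electronic energy in the gas phase.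

Now the barriers themselves, in that order of levels. Level after level on the same structures (the saddle point and the minima on both sides, from B3LYP-D3(BJ)/def2-SVP), the barrier in electronic energy above the separated molecules in the gas phase reads 6.7 kcal/mol at B3LYP-D3(BJ)/def2-SVP, 12.6 kcal/mol at B3LYP/6-31G(d), 5.7 kcal/mol at B3LYP-D3(BJ)/6-31G(d), 11.2 kcal/mol at B3LYP-D3(BJ)/def2-TZVP and 9.4 kcal/mol at ωB97X-D/def2-SVP.

The two sides of the step come next, in the same order of levels. The optimised structures give a -51.1 kcal/mol reaction energy in electronic energy between the separate, relaxed molecules of the two sides at B3LYP-D3(BJ)/def2-SVP in the gas phase. The first two single points yield a -47.7 kcal/mol reaction energy in electronic energy between the separate, relaxed molecules of the two sides at B3LYP/6-31G(d)//B3LYP-D3(BJ)/def2-SVP in the gas phase and a -53.3 kcal/mol reaction energy in electronic energy between the separate, relaxed molecules of the two sides at B3LYP-D3(BJ)/6-31G(d)//B3LYP-D3(BJ)/def2-SVP in the gas phase. The remaining two yield a -44.7 kcal/mol reaction energy in electronic energy between the separate, relaxed molecules of the two sides at B3LYP-D3(BJ)/def2-TZVP//B3LYP-D3(BJ)/def2-SVP in the gas phase and a -56.6 kcal/mol reaction energy in electronic energy between the separate, relaxed molecules of the two sides at ωB97X-D/def2-SVP//B3LYP-D3(BJ)/def2-SVP in the gas phase.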